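`O=[C:2]1[CH:6]=[C:9](Cl)[C@@H:3]1C1CC1`

Reading the drawing for what sits where: the chlorine is on C9, the cyclopropyl group is on C3, and the carbonyl oxygen is on C2. C6 and C3 each carry one hydrogen. The reaction as drawn is `O=[C:2]1[CH:6]=[C:9](Cl)[C@@H:3]1C1CC1>>O=[C:2]=[CH:6]/[C:9](Cl)=[CH:3]/C1CC1`.

The step drawn here, read from left to right, is an electrocyclic ring opening of a cyclobutenone to a vinylketene.

Left side, `O=C1C=C(Cl)[C@@H]1C1CC1`: a four-membered carbon ring with a ketone and one double bond in it, plus a three-membered ring attached as a substituent. Right side, `O=C=C/C(Cl)=C/C1CC1`: an open chain ending in the ketene unit, with the cyclopropyl ring as the one ring left.

Now the atoms one by one, in the reactant. C2 is the carbonyl carbon, and its ring neighbours are C6 and C3. C3 is the saturated ring carbon. It holds its hydrogen and the cyclopropyl group, and it is drawn as a stereocentre. C6 and C9 are joined by the ring double bond, with the hydrogen on C6 and the chlorine on C9. The chlorine therefore stands on a direct neighbour of C3, and the cyclopropyl group stands on a direct neighbour of C2.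

Now the bonds. One bond breaks and none forms. C2-C3 breaks: this is the bond between the carbonyl carbon and the carbon bearing the cyclopropyl group, and with it the four-membered ring is gone. C2-C6 rises to a double bond, which gives the ketene unit of oxygen, C2 and C6. C9-C3 rises to a double bond, and this double bond carries the chlorine at one end and the cyclopropyl group at the other. C6-C9 drops to a single bond, and that single bond links the ketene unit to the chlorinated double bond.

Every one of these changes sits on the four atoms C2, C6, C9 and C3. The substituents stay where they were: chlorine on C9, hydrogen on C6, hydrogen and cyclopropyl on C3, oxygen on C2. C3 is a double-bond carbon in the product, and the stereocentre of the reactant is gone. Nothing enters or leaves: one molecule goes in, one comes out, and both sides hold the same atoms.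

Counted from the minimum at the reactant end of the path, the energies are electronic, at B3LYP-D3(BJ)/def2-SVP in the gas phase; how far a bond has come is measured by the share made of its change in Wiberg bond order from end to end of the path. The barrier comes to 21.6 kcal/mol, the reaction energy to -3.4 kcal/mol. The saddle point in numbers: C2-C3 2.10 Å (bond order 0.42). The breaking bond has come 56% of its way at the saddle point; the 632 steps of its class computed alike show a median of 59%, eight of ten between 56% and 63%: this step lies at the lower edge of that span, within a point of its end. Up to a reaction energy of -1.5 kcal/mol, their median, these steps make up the half with the lower reaction energies, with saddle points at a median of 58%; the other half at 60%: in this class the bonds have come less far at the saddle points of the steps with the lower reaction energies; this step is of the half with the lower reaction energies. Its class beside two others computed alike, in the order of their median reaction energies; each gives that median and the median of how far the bonds have come at the saddle points: 67 steps of the kind a diimide reduction of an alkyne: -89.5 kcal/mol, 15%; 614 steps of the kind a hetero-Diels-Alder reaction of a diene with a heterodienophile: -15.4 kcal/mol, 43%; this step's own class, 632 steps: -1.5 kcal/mol, 59%. Within 4 points of the median of this step's class: there lie eight of ten or more of its steps, and so much a next step of the class has to allow for; less far the lower that next step's reaction energy.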